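I read the two reactants as drawn. The first is `C[C:3](C)=[CH:2]N`. C3 bears two methyl groups. C2 bears one hydrogen and the amino group. The second reactant is `C[CH2:7][O:9]N`. C7 is a methylene carbon with a methyl group on it. O9 sits between C7 and an amino nitrogen.

Now the fork. Both channels break C7-O9 and add its two ends across the double bond of the first reactant. In channel 1, C7-C3 forms and O9-C2 forms, giving `C[C:3](C)([CH:2](N)[O:9]N)[CH2:7]C`. In channel 2, C7-C2 forms and O9-C3 forms, giving `C[C:3](C)([O:9]N)[C@H:2](N)[CH2:7]C`. In both, C3-C2 drops to a single bond. In both, the reacting atoms make a ring of four atoms at the transition state. The two channels differ in which way round the ethyl group and the oxygen add.

What would one expect from the structures alone? The forecaster reasoned that the amino group on C2 should push electron density onto C3. It reasoned that C7 should be the electrophilic end of the breaking bond and that O9 should be the nucleophilic end. The forecaster argued that channel 1 would pair each end with the partner that suits it. It thought that channel 2 would work against that polarisation. The forecaster judged that the new quaternary carbon of channel 1 might count against it to some degree. It thought that the methyl groups would make C3 more nucleophilic, which is probably mistaken, as they hinder C3 and push π electron density towards C2. It expected the two heteroatom groups on one carbon in the product of channel 1 to add some stabilisation. The forecaster expected that channel 1 would have the lower barrier.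

Before any energy I fix the convention: the level is B3LYP-D3/TZVP in the gas phase and the energies are given in electronic energy, unless something else is named; a barrier is counted from the separate reactants, each as the data set optimised it on its own. The energies are the RGD1 data set's own, at B3LYP-D3/TZVP; the set assigned each saddle point to its reaction with a trained classifier and reports no path followed from any of them at a DFT level; bond orders and charges are ours, at B3LYP-D3(BJ)/def2-SVP on the data set's geometries. On the ranking, the blind forecast that channel 1 would have the lower barrier holds: the barrier in electronic energy at B3LYP-D3/TZVP in the gas phase (above the separate reactants, each as the data set optimised it on its own) on channel 1, 63.1 kcal/mol, is lower than that on channel 2, 68.1 kcal/mol. As for the size of the difference: the blind forecast of 6.0 kcal/mol for the gap by which channel 1 would lie below the other, both barriers taken in electronic energy at B3LYP-D3/TZVP in the gas phase (above the separate reactants, each as the data set optimised it on its own), came out 1.0 kcal/mol too large, which counts as a hit.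

I commit to the geometry next. The four-membered ring of channel 1 has lengths of 2.46 Å for C7-C3 and 2.02 Å for O9-C2 and 2.15 Å for C7-O9 at the transition state of channel 1. That of channel 2 has lengths of 2.43 Å for C7-C2 and 1.96 Å for O9-C3 and 2.17 Å for C7-O9 at the transition state of channel 2. I need a yardstick for progress: the bond orders are of Wiberg's kind, in the IAO basis, at B3LYP-D3(BJ)/def2-SVP on the data set's geometries. For the two forming bonds of channel 1, C7-C3 stands at 39% of its change in bond order at the transition state of channel 1, and O9-C2 stands at 34% of its change in bond order. I set the breaking bond beside them: C7-O9 is further along than C7-C3 at the transition state of channel 1. For channel 2, C7-C2 stands at 38% of its change in bond order at the transition state of channel 2, and O9-C3 stands at 39% of its change in bond order. Here too I check the breaking bond: C7-O9 is further along than O9-C3 at the transition state of channel 2. What do the channels share? The two channels are about the same in the C7-O9 distance and the share of its change in bond order that C7-O9 has made, all at the transition state. The transition state is central in both channels.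

Then the product sides: the reaction energy in electronic energy at B3LYP-D3/TZVP in the gas phase (between the molecules of the two sides, each as the data set optimised it on its own) on channel 1, -21.6 kcal/mol, is lower than that on channel 2, -18.1 kcal/mol.

Now the barriers side by side. Channel 1 has the lower barrier of the two channels told here. The calculation finds that the barrier in electronic energy at B3LYP-D3/TZVP in the gas phase (above the separate reactants, each as the data set optimised it on its own) of channel 2 lies 5.0 kcal/mol above that of channel 1.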